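In the reaction `COCc1ccccc1[C:2]1=[CH:8][C:1](=[O:6])[C:4](=[O:10])[O:9]1>>COCc1ccccc1[C:2]([CH:8]=[C:1]=[O:6])=[O:9].[C-:4]#[O+:10]`, O9-C4 and C4-C1 are the two bonds that break, and no bond forms between atoms that were separate in the reactant. As drawn, from left to right, this step is a loss of carbon monoxide from a furan-2,3-dione to an alpha-oxoketene. The reactant is built on a five-membered ring of O9, C2, C8, C1 and C4, with a carbon-carbon double bond drawn between C2 and C8. C1 and C4 are adjacent ring carbons, and each is a carbonyl carbon: C1 bears O6 and C4 bears O10, both by double bonds. O9 is the ring oxygen, singly bonded to C2 and to C4. C8 bears the one hydrogen of the ring. C2 bears the aryl substituent, a benzene ring with a methoxymethyl group on the carbon ortho to the point of attachment; no bond of that substituent changes. Both breaking bonds end at C4, the ring carbon between O9 and C1, which departs with O10 as carbon monoxide; there C4-O10 rises to a triple bond. The ring opens, and O9 stays on C2, where O9-C2 rises to a double bond. C8-C2 drops to a single bond, and C1-C8 rises to a double bond. The organic product is an open chain: C2 is a ketone carbon bearing the aryl group, O9 and C8; C8 keeps its hydrogen; C1 is the ketene carbon, with its two double bonds to C8 and O6. On geometries from B3LYP-D3(BJ)/def2-SVP throughout: electronic energies in the gas phase, with barriers from the reactant at its lowest located minimum. 29.2 kcal/mol at B3LYP/def2-SVP, 28.6 kcal/mol at B3LYP-D3(BJ)/def2-SVP: this step's barrier moves by -0.6 kcal/mol between the two. The class's own record, 219 steps computed alike: a median move of -0.5 kcal/mol, eight of ten from -1.0 kcal/mol to -0.2 kcal/mol: this step lies inside that span. Between B3LYP/def2-SVP and B3LYP-D3(BJ)/def2-SVP the class's median move is small, -0.5 kcal/mol: on a next step of this class computed alike it is the allowance that counts: 0.5 kcal/mol around the barrier at B3LYP/def2-SVP with the median added, as in eight of ten or more of these steps. On this step itself 29.2 kcal/mol with the median added gives 28.7 kcal/mol, 0.1 kcal/mol from the 28.6 kcal/mol at B3LYP-D3(BJ)/def2-SVP: within that allowance.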